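`C[C:7](C)([CH2:8]CC#N)[N+:6](C)(C)[O-:1]>>C[C:7](C)=[CH:8]CC#N.C[N:6](C)[OH:1]`

`C[C:7](C)([CH2:8]C#N)[N+:6](C)(C)[O-:1]>>C[C:7](C)=[CH:8]C#N.C[N:6](C)[OH:1]`

As drawn, from left to right, either reaction is a Cope elimination.

In both the cyanomethyl member and the cyano member the reacting core is the same: a tertiary amine oxide in which N6 carries a formal positive charge, two methyl groups and O1, which bears a formal negative charge. N6 is bonded to C7, a carbon with two methyl groups of its own, and C7 is bonded to the methylene carbon C8, which holds H8. In both reactions H8-O1 forms, H8-C8 breaks, C7-N6 breaks, and C8-C7 rises to a double bond. The one group that differs stands on C8, the atom that gives up H8 and sits next to C7. In the cyanomethyl member a methylene carbon stands between C8 and the nitrile carbon; in the cyano member the nitrile carbon is bonded to C8 directly. Each reaction gives two neutral products. One is an alkene, with C7 holding its two methyl groups and C8 holding one hydrogen and the member's group. The other, the same in both, is a hydroxylamine: N6 keeps its two methyl groups and O1 now carries the former H8.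

One set of geometries, from the gas phase, serves both media; which barrier is the lower is said only for gaps over 1.0 kcal/mol; either member's barrier starts from the reactant at its lowest located minimum; electronic energy and the level B3LYP-D3(BJ)/def2-SVP apply to every barrier here. The cyanomethyl member comes to a barrier of 15.5 kcal/mol in the gas phase, the cyano member to one of 10.9 kcal/mol, a gap of 4.6 kcal/mol with the cyano member as the lower. For the cyanomethyl member the barrier in a conductor-like polarizable continuum model of toluene is 17.9 kcal/mol, for the cyano member it is 11.7 kcal/mol; the gap is 6.2 kcal/mol, and the lower barrier is the cyano member's. The barriers move by +2.4 kcal/mol for the cyanomethyl member and by +0.8 kcal/mol for the cyano member between the gas phase and the conductor-like model of toluene; with its sign, as the cyano member's barrier less the cyanomethyl member's, the gap reads -4.6 kcal/mol and then -6.2 kcal/mol: a move of 1.6 kcal/mol. For the 65 pairs counted in this class, which 82 reactions make up, barriers move by 2.3 kcal/mol in the median, gaps by 0.7 kcal/mol, each taken without its sign; in eight of ten pairs the gap moves by 1.3 kcal/mol at most; of the 57 pairs whose gap is called in the gas phase, the order in the conductor-like model of toluene is the same in 47, the reverse in none and too close to call in 10; this pair is among those counted. As for a further pair of this class, the estimate of the gap in the conductor-like model of toluene is the gap in the gas phase, to within 1.3 kcal/mol in eight cases of ten; a single barrier is another matter: its median move, 2.3 kcal/mol, is at least twice the gap's, 0.7 kcal/mol; how true the continuum model is lies outside these numbers. With 1.6 kcal/mol, the move of this pair's gap lies beyond the allowance of 1.3 kcal/mol; the cyano member has the lower barrier in the gas phase and in the conductor-like model of toluene alike: the order holds.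

How often such an estimate holds was counted on some computed cases of the class; for further cases it may hold less often.

B3LYP-D3(BJ)/def2-SVP puts the gas-phase barriers too low: on the same geometries ωB97M-V/def2-TZVP gives 25.7 kcal/mol for the cyanomethyl member and 17.2 kcal/mol for the cyano member.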